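What exactly is the barrier of this step, when one saddle point can be quoted as so many numbers?

The answer depends on what you count, so let us begin with the molecules: `Clc1ccc([CH:7]=[N+:3]=[N-:9])cc1.N#CC[C:5]#[CH:6]>>N#CC[C:5]1=[CH:6][N:9]=[N:3][C@@H:7]1c1ccc(Cl)cc1`. C7 carries the chlorophenyl group and a hydrogen, and it is bonded to N3, which is bonded to the end nitrogen N9. On the alkyne, C5 bears the cyanomethyl group, with the cyano group one methylene away from C5, and C6 bears a hydrogen. Two bonds form, C7-C5 and N9-C6, and a ring of five atoms closes. C7-N3 drops to a single bond, and C5-C6 drops to a double bond.

The step drawn here, read from left to right, is a 1,3-dipolar cycloaddition of a diazo compound to an alkyne.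

From these structures the forecaster reasoned that conjugation with the aryl ring would stabilise the diazo compound, and that bending C7 out of its plane would give up part of that conjugation at a cost. It reasoned that the cyano group would be unable to conjugate with C5 or C6, so that the alkyne should stay a sluggish partner. The forecaster concluded that neither partner was activated, and that the sacrificed conjugation should push the barrier up. The forecaster reasoned that two new sigma bonds should make the reaction energy favourable, and that the lost conjugation would trim it a little.

So how high is the climb? The level is ωB97M-V/def2-TZVP//B3LYP-D3(BJ)/def2-SVP in the gas phase, the energies are given in electronic energy and a barrier is counted from the separated molecules, unless something else is named. The saddle point presents a 12.7 kcal/mol barrier above the separated molecules, in electronic energy at ωB97M-V/def2-TZVP//B3LYP-D3(BJ)/def2-SVP in the gas phase. The blind forecast of 19.0 kcal/mol for the barrier in electronic energy above the separated molecules at ωB97M-V/def2-TZVP//B3LYP-D3(BJ)/def2-SVP in the gas phase turned out 6.3 kcal/mol too high.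

Now go from one kind of energy to the next. The opening correction is the zero-point energy, and with it the step has a 13.9 kcal/mol barrier above the separated molecules, in electronic energy with zero-point energy at ωB97M-V/def2-TZVP//B3LYP-D3(BJ)/def2-SVP in the gas phase. Enthalpy comes next, with a 13.4 kcal/mol barrier above the separated molecules, in enthalpy at ωB97M-V/def2-TZVP//B3LYP-D3(BJ)/def2-SVP in the gas phase. Free energy brings a 26.6 kcal/mol barrier above the separated molecules, in free energy (harmonic, 1 atm) at ωB97M-V/def2-TZVP//B3LYP-D3(BJ)/def2-SVP in the gas phase.

The treatment of low modes after Grimme gives each vibration an entropy between that of a harmonic oscillator and that of a free rotor, closer to the rotor the softer the vibration, while zero-point energy and enthalpy stay harmonic. With that treatment the step has a 27.5 kcal/mol barrier above the separated molecules, in free energy (low modes after Grimme, 1 atm) at ωB97M-V/def2-TZVP//B3LYP-D3(BJ)/def2-SVP in the gas phase. A change of standard state leaves us with a 24.7 kcal/mol barrier above the separated molecules, in free energy (harmonic, 1 M) at ωB97M-V/def2-TZVP//B3LYP-D3(BJ)/def2-SVP in the gas phase and a 25.6 kcal/mol barrier above the separated molecules, in free energy (low modes after Grimme, 1 M) at ωB97M-V/def2-TZVP//B3LYP-D3(BJ)/def2-SVP in the gas phase.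

Now hold the structures still and vary the method. Level after level on the same structures (the saddle point and the minima on both sides, from B3LYP-D3(BJ)/def2-SVP), the barrier in electronic energy above the separated molecules in the gas phase reads 9.1 kcal/mol at B3LYP-D3(BJ)/def2-SVP, 11.7 kcal/mol at B3LYP-D3(BJ)/def2-TZVP, 14.6 kcal/mol at M06-2X/def2-TZVP, 12.2 kcal/mol at ωB97X-D/def2-SVP and 12.7 kcal/mol at ωB97M-V/def2-TZVP. Taking the geometry's own level as the reference, in electronic energy in the gas phase, the change from B3LYP-D3(BJ)/def2-SVP to B3LYP-D3(BJ)/def2-TZVP//B3LYP-D3(BJ)/def2-SVP raises the barrier, counted from the separated molecules, by 2.6 kcal/mol. In the same way, in electronic energy in the gas phase, the change from B3LYP-D3(BJ)/def2-SVP to M06-2X/def2-TZVP//B3LYP-D3(BJ)/def2-SVP raises the barrier, counted from the separated molecules, by 5.5 kcal/mol. Likewise, in electronic energy in the gas phase, the change from B3LYP-D3(BJ)/def2-SVP to ωB97X-D/def2-SVP//B3LYP-D3(BJ)/def2-SVP raises the barrier, counted from the separated molecules, by 3.1 kcal/mol.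

That leaves the place where the step leads. The blind forecast of -41.0 kcal/mol for the reaction energy in electronic energy between the separate, relaxed molecules of the two sides at ωB97M-V/def2-TZVP//B3LYP-D3(BJ)/def2-SVP in the gas phase turned out 14.3 kcal/mol too high. The step has a reaction energy that comes to -55.3 kcal/mol between the separate, relaxed molecules of the two sides, in electronic energy at ωB97M-V/def2-TZVP//B3LYP-D3(BJ)/def2-SVP in the gas phase. The path has a reaction energy that comes to -47.4 kcal/mol between the minima at the two ends of the path, in electronic energy at ωB97M-V/def2-TZVP//B3LYP-D3(BJ)/def2-SVP in the gas phase. The same path carries a reaction energy that comes to -42.4 kcal/mol between the minima at the two ends of the path, in electronic energy at B3LYP-D3(BJ)/def2-SVP in the gas phase.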